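`C=C(c1ccc(C(F)(F)F)cc1)/[CH:1]=[CH:9]\[CH:4]=[CH:2]/[CH3:5]>>C=C(c1ccc(C(F)(F)F)cc1)[CH2:1]/[CH:9]=[CH:4]\[CH:2]=[CH2:5]`

`C=C(c1ccccc1F)/[CH:1]=[CH:9]\[CH:4]=[CH:2]/[CH3:5]>>C=C(c1ccccc1F)[CH2:1]/[CH:9]=[CH:4]\[CH:2]=[CH2:5]`

The two reactions drawn here belong to one class: read from left to right, each is a [1,5]-sigmatropic hydrogen shift.

What stays the same in both reactions is the chain of five labelled carbons, C1, C9, C4, C2 and C5. The 4-(trifluoromethyl)phenyl member and the 2-fluorophenyl member are both open-chain trienes. In each, C9-C1 and C2-C4 are drawn as cis double bonds, joined through the single bond C4-C9. C5 is a methyl carbon on C2, and H5 is one of its three hydrogens. At the other end of the chain, C1 is bonded to an unlabelled carbon that carries a methylene end and an aryl ring.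

In both reactions H5-C5 breaks and H5-C1 forms. C5-C2 rises to a double bond, and C4-C9 rises to a double bond. C2-C4 drops to a single bond, and C9-C1 drops to a single bond.

The one group that is changed is the aryl ring on the unlabelled carbon. In the 4-(trifluoromethyl)phenyl member it is a phenyl ring with a trifluoromethyl group opposite the point of attachment. In the 2-fluorophenyl member it is a phenyl ring with a fluorine on the ring carbon beside the point of attachment. The ring stands next to C1, on an atom that neither gains nor loses a bond, and its trifluoromethyl group or fluorine stands further off.

Each product has a terminal diene running from the methylene carbon C5 through C2 and C4 to C9, with C4-C9 drawn cis. C1 now carries two hydrogens and links that diene to the untouched carbon with its methylene end and aryl ring.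

Two barriers that lie 1.0 kcal/mol or less apart count as too close to call; for either member a barrier is the height above the reactant at its lowest located minimum; all barriers here are electronic energies from one level, B3LYP-D3(BJ)/def2-SVP; one set of geometries, from the gas phase, serves both media.

In the gas phase one finds a barrier of 37.9 kcal/mol for the 4-(trifluoromethyl)phenyl member and of 38.4 kcal/mol for the 2-fluorophenyl member; at 0.5 kcal/mol apart the two are too close to call.

In a conductor-like polarizable continuum model of acetonitrile, the 4-(trifluoromethyl)phenyl member has a barrier of 38.2 kcal/mol and the 2-fluorophenyl member one of 39.3 kcal/mol; the 4-(trifluoromethyl)phenyl member's is the lower by 1.1 kcal/mol.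

The 4-(trifluoromethyl)phenyl member's barrier moves by +0.3 kcal/mol from the gas phase to the conductor-like model of acetonitrile, the 2-fluorophenyl member's by +0.9 kcal/mol; the gap, the 2-fluorophenyl member's barrier less the 4-(trifluoromethyl)phenyl member's, goes from +0.5 kcal/mol to +1.1 kcal/mol: a move of 0.6 kcal/mol.

Over 243 counted pairs, made of 139 reactions of this class, a single barrier moves by a median of 0.6 kcal/mol, the gap of a pair by a median of 0.1 kcal/mol, signs left aside; eight of ten gaps stay within 0.4 kcal/mol; taken over the 113 pairs whose gap is called in the gas phase: the same order in the conductor-like model of acetonitrile in 105, the other order in none, too close to call in 8; this pair is among those counted.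

With a further pair of the class in view, the gap in the gas phase carries over to the conductor-like model of acetonitrile as it is, within 0.4 kcal/mol in eight cases of ten; the barriers themselves move at least twice as far: 0.6 kcal/mol in the median against 0.1 kcal/mol; what is counted is what the change of medium does to a pair's gap, not the error of the continuum model.

This pair's gap moves by 0.6 kcal/mol, beyond the allowance of 0.4 kcal/mol; in the gas phase the two are too close to call; in the conductor-like model of acetonitrile the 4-(trifluoromethyl)phenyl member has the lower barrier.

How often such an estimate holds was counted on some computed cases of the class; for further cases it may hold less often.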